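How high is the barrier for this step, and what does its transition state look like: `CC/[CH:6]=[N+:4](\C)[CH2-:1].CO[C:2](C)=[CH2:8]>>CC[C@@H:6]1[N:4](C)[CH2:1][CH2:8][C@@:2]1(C)OC`?

Let us start from the drawing. The forecaster could see the two structures, the bonds that change, the level and the medium, and it could see no number of the calculation. That is a fair position for you as well, so let us read what the drawing offers.

The step drawn here, read from left to right, is a 1,3-dipolar cycloaddition of an azomethine ylide to an alkene.

Partner A is `[CH2-:1]/[N+:4](C)=[CH:6]/CC`, which bears C1, N4 and C6, and partner B is `[CH2:8]=[C:2](C)OC`, which bears C2 and C8.

As drawn, N4 carries the positive charge and C1 the negative one, and N4 is double-bonded to C6. In partner B, C2 and C8 share the double bond. C6 carries an ethyl group, C2 carries a methyl and a methoxy group, and C8 is a bare methylene end. Two bonds form, C6-C2 and C1-C8. C6-N4 drops to a single bond, and C2-C8 drops to a single bond. The product holds a ring of five atoms: C6, N4, C1, C8 and C2.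

Now follow the forecaster from those structures. The forecaster reasoned that both partners were electron-rich. It expected a poor match of their frontier orbitals. It thought that this mismatch would raise the barrier. It also thought that partner A would stay reactive enough to add all the same. For the lengths, the forecaster judged the two forming bonds to be unequal. It expected a shorter C1-C8 contact because C1 and C8 were open methylene ends. It expected a longer C6-C2 contact because the groups on C6 and C2 would get in each other's way. It also reasoned that the methoxy oxygen would donate density into C2 and disfavour early bonding there. The forecaster concluded that the transition state would be early because the forming bonds would stay long and the partners would remain close to their starting shapes.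

Now to the calculation, one question at a time, and the height of the climb comes first. Unless something else is named, barriers are counted from the separated molecules and given in electronic energy, in the gas phase, at M06-2X/def2-TZVP//B3LYP-D3(BJ)/def2-SVP.

For this step the calculation gives a barrier that comes to 3.6 kcal/mol above the separated molecules, in electronic energy at M06-2X/def2-TZVP//B3LYP-D3(BJ)/def2-SVP in the gas phase.

The blind forecast of 13.5 kcal/mol for the barrier in electronic energy above the separated molecules at M06-2X/def2-TZVP//B3LYP-D3(BJ)/def2-SVP in the gas phase proved 9.9 kcal/mol too high.

The path runs in one stage.

The end of that path brings a reaction energy of -67.2 kcal/mol between the separate, relaxed molecules of the two sides, in electronic energy at M06-2X/def2-TZVP//B3LYP-D3(BJ)/def2-SVP in the gas phase.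

Next, take the distances at the saddle point. The optimised structure has C6-C2 at 2.44 Å at the transition state.

The forecast of 2.60 Å for C6-C2 proved 0.16 Å too long.

The other new contact stands with C1-C8 at 2.43 Å.

The forecast of 2.20 Å for C1-C8 proved 0.23 Å too short.

For comparison, the finished ring has C6-C2 at 1.58 Å at the product end of the path and C1-C8 at 1.54 Å.

What has happened to the electrons by the saddle point? Bond orders are Wiberg bond orders in the IAO basis and charges are IAO charges, at B3LYP-D3(BJ)/def2-SVP.

Turning to charge, partner A has given up 0.11 e of charge at the transition state, and partner B has taken up 0.11 e of charge at the transition state.

Between the frontier orbitals of the two partners, the gap from the HOMO of partner B to the LUMO of partner A at B3LYP-D3(BJ)/def2-SVP, 6.1 eV, is larger than the gap from the HOMO of partner A to the LUMO of partner B at B3LYP-D3(BJ)/def2-SVP, 5.0 eV.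

Around the ring in the making, the computed structure has C6-N4 with a bond order of 1.30 at the transition state, C1-N4 with a bond order of 1.31 and C2-C8 with a bond order of 1.56.

The two new contacts show C6-C2 with a bond order of 0.25 and C1-C8 with a bond order of 0.28.

That leaves your second question, the look of the transition state. C6-C2 stands at 26% of its change in bond order, and C1-C8 stands at 29% of its change in bond order.

On average the two forming bonds stand at 27% of their change in bond order.

The blind forecast that the transition state would be early holds: this is an early transition state.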